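In `O=[c:1]1[o:4][c:8](-c2cccc(-c3ccc(Br)cc3)c2)[n:2][s:5]1>>O=[C:1]=[O:4].Brc1ccc(-c2cccc([C:8]#[N+:2][S-:5])c2)cc1` the bonds that have to break are C8-O4 and S5-C1, and the two bonds that change order are C8-N2 and C1-O4. As drawn, from left to right, this step is a loss of carbon dioxide from a 1,3,4-oxathiazol-2-one to a nitrile sulfide. The reactant `O=[c:1]1[o:4][c:8](-c2cccc(-c3ccc(Br)cc3)c2)[n:2][s:5]1` is a neutral five-membered ring whose atoms run C1, O4, C8, N2, S5 and back to C1. C1 is a carbonyl carbon: it carries an exocyclic oxygen by a double bond and stands between the ring oxygen O4 and the ring sulfur S5. O4 is bonded to C1 and C8 and bears nothing else. C8 stands between O4 and N2 and carries the one substituent of the ring, an aryl group joined through a carbon-carbon bond. That substituent is a benzene ring which bears, meta to its point of attachment at C8, a second benzene ring, and this second ring carries a bromine atom para to the bond between the two rings. N2 stands between C8 and S5 and bears no substituent, and S5 stands between N2 and C1 and bears none either. Neither benzene ring has a bond among those that change. C1 and O4 leave with the exocyclic oxygen as `O=[C:1]=[O:4]`, where C1-O4 rises to a double bond. The other product, `Brc1ccc(-c2cccc([C:8]#[N+:2][S-:5])c2)cc1`, is an open chain: C8 keeps its aryl substituent, C8-N2 is drawn as a triple bond, N2 bears a formal positive charge, and S5, bonded to N2 alone, bears a formal negative charge. The geometries come from B3LYP-D3(BJ)/def2-SVP; the barriers, electronic energies in the gas phase, count from the reactant at its lowest located minimum. From B3LYP-D3(BJ)/def2-SVP to B3LYP-D3(BJ)/def2-TZVP this step's barrier goes from 34.1 kcal/mol to 33.5 kcal/mol: by -0.6 kcal/mol. The 97 steps of its class computed alike show -0.6 kcal/mol in the median for that change, eight of ten between -0.8 kcal/mol and -0.3 kcal/mol: this step lies inside that span. What to allow for on a next step of this class computed alike: 0.3 kcal/mol around the barrier at B3LYP-D3(BJ)/def2-SVP with the class's median added, as in eight of ten or more of these steps. For this step too the sum came within the allowance: 33.5 kcal/mol, 0.0 kcal/mol from its barrier at B3LYP-D3(BJ)/def2-TZVP. On the same geometries the more reliable ωB97M-V/def2-TZVP gives this step a barrier of 41.8 kcal/mol.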